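`COc1cccc([C:9]#[N+:2][CH-:8][C:7](OC)=[O:6])c1`

How does this open chain turn into a ring, and how high is the climb on the way?

Let us start with the bonds. The one to be made is C9-O6. None has to break outright, though other bonds change their drawn order. The reaction as drawn runs `COc1cccc([C:9]#[N+:2][CH-:8][C:7](OC)=[O:6])c1>>COc1cccc(-[c:9]2[o:6][c:7](OC)[cH:8][n:2]2)c1`.

Read the left-hand structure slowly, from the aryl ring outward. C9 carries the aryl ring and is triply bonded to N2. N2 is joined to C8, and C8 carries one hydrogen and is joined to the ester carbon C7. O6 is the carbonyl oxygen on C7. The drawing puts a formal positive charge on N2 and a formal negative charge on C8.

Now the right-hand structure, where those formal charges are gone. The product holds a five-membered ring. Its members are C9, O6, C7, C8 and N2. The aryl ring with its methoxy group stays on C9, and the methoxy group of the ester stays on C7. N2 stays joined to both C8 and C9. C8-C7 gains double-bond character, C9-N2 drops from a triple to a double bond, and C7-O6 drops to a single bond.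

As drawn, from left to right, this step is a ring closure of a C-acyl nitrile ylide to an oxazole.

The bond to watch along the path is C9-O6. Unless something else is named, barriers are counted from the minimum at the reactant end of the path and given in electronic energy, in the gas phase, at B3LYP-D3(BJ)/def2-SVP. For the bonds, the charges are IAO charges and the bond orders are of Wiberg's kind, in the IAO basis. The path has a single stage.

Where does the transition state lie? The transition state comes at 36% of the stretch of the path in which the bonds change.

How far has the bond change come there? Judged by how far the bond change has come at the transition state, 19% (under 40% early, over 60% late), the transition state is early; the per cent of the stretch says where it lies on the way, which is another measure.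

How high is the barrier? The calculation gives a 6.6 kcal/mol barrier at B3LYP-D3(BJ)/def2-SVP in the gas phase, in electronic energy, above the minimum at the reactant end of the path. Beside it stands a 5.9 kcal/mol barrier at ωB97M-V/def2-TZVP//B3LYP-D3(BJ)/def2-SVP in the gas phase, in electronic energy, above the minimum at the reactant end of the path.

Now look at the new bond, C9-O6, along the computed path: 36% of the way along the stretch of the path in which the bonds change, the electronic energy at B3LYP-D3(BJ)/def2-SVP in the gas phase lies 6.6 kcal/mol above the minimum at the reactant end of the path; C9-O6 measures 2.24 Å (bond order 0.23).

Where on the way is C9-O6 half changed? C9-O6 is half changed at 64% of the stretch of the path in which the bonds change.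

Stay with the pair C9 and O6: 73% of the way along the stretch of the path in which the bonds change, the electronic energy at B3LYP-D3(BJ)/def2-SVP in the gas phase lies 0.8 kcal/mol below the minimum at the reactant end of the path; C9-O6 measures 1.78 Å (bond order 0.66).

The path goes on beyond the point at 73% of that stretch: the energy there is still 21.2 kcal/mol above the minimum at the product end of the path. For the whole step, the calculation gives a -22.0 kcal/mol reaction energy at B3LYP-D3(BJ)/def2-SVP in the gas phase, in electronic energy, between the minima at the two ends of the path.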